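`[CH:2]#[N+:6][CH2-:3].N#CC[CH:7]=[CH2:1]>>N#CC[C@@H:7]1[CH2:3][N:6]=[CH:2][CH2:1]1`

`[CH:2]#[N+:6][CH2-:3].FC(F)(F)C(F)(F)[CH:7]=[CH2:1]>>FC(F)(F)C(F)(F)[C@H:7]1[CH2:3][N:6]=[CH:2][CH2:1]1`

The pair shown is made of two reactions of a single class: each time, from left to right as drawn, a 1,3-dipolar cycloaddition of a nitrile ylide to an alkene.

The single change between the two structures: the group on C7 is cyanomethyl in the cyanomethyl member and pentafluoroethyl in the pentafluoroethyl member. Each left-hand side holds two molecules. One is the same nitrile ylide in both, `[CH:2]#[N+:6][CH2-:3]`, a chain of C2, N6 and C3 with a formal plus charge on N6, a formal minus charge on C3, and a triple bond joining C2 to N6. The other is the alkene, `N#CC[CH:7]=[CH2:1]` for the cyanomethyl member and `FC(F)(F)C(F)(F)[CH:7]=[CH2:1]` for the pentafluoroethyl member, with C1 as its terminal methylene carbon and C7 as the carbon bearing the group. Each right-hand side is one molecule, `N#CC[C@@H:7]1[CH2:3][N:6]=[CH:2][CH2:1]1` and `FC(F)(F)C(F)(F)[C@H:7]1[CH2:3][N:6]=[CH:2][CH2:1]1` respectively. It holds a five-membered ring with one nitrogen. The ring runs C1, C2, N6, C3, C7. The new bonds on the right, in both members, are C2-C1 and C3-C7. C1-C7 drops to a single bond. The triple bond at N6 is a double bond on the right, and the two formal charges are gone. The changed group is directly on an atom whose bonds change: on the alkene carbon C7 at left, and on the ring carbon C7, bonded to C3, at right.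

The structures of reactants and products were optimised once, at B3LYP-D3(BJ)/def2-SVP, and their harmonic frequencies come from that level too; what is compared throughout is the reaction energy at B3LYP-D3(BJ)/def2-SVP in the gas phase; which member has the lower, that is the more negative, reaction energy is said only for differences above 1.0 kcal/mol; one definition serves both members: right-hand side less left-hand side, taken between the separate, relaxed molecules of the two sides; free energy is meant at 298.15 K, with each molecule as an ideal gas at 1 atm; a product that is one molecule has less free motion than the two reactants had, and only the free energy counts that loss of entropy.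

The reaction energies in electronic energy are -71.3 kcal/mol (the cyanomethyl member) and -74.7 kcal/mol (the pentafluoroethyl member), so that the pentafluoroethyl member lies 3.4 kcal/mol lower.

The cyanomethyl member has a reaction energy of -52.2 kcal/mol in free energy, the pentafluoroethyl member one of -55.0 kcal/mol; the two differ by 2.8 kcal/mol, with the pentafluoroethyl member the lower.

On paper, the pentafluoroethyl member's reaction forwards and the cyanomethyl member's backwards add up to an exchange, whose energy is the pentafluoroethyl member's reaction energy less the cyanomethyl member's.

The cyanomethyl member's reaction energy shifts by +19.1 kcal/mol between electronic energy and free energy; the pentafluoroethyl member's shifts by +19.7 kcal/mol; the difference between the two changes by 0.6 kcal/mol, from -3.4 kcal/mol to -2.8 kcal/mol.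

From 315 reactions of this class 328 pairs were formed and counted: one reaction energy shifts by 19.5 kcal/mol and a pair's difference by 0.5 kcal/mol (median sizes); in eight pairs out of ten the difference changes by 0.9 kcal/mol at most; 225 pairs can be ranked in electronic energy, and in free energy the ranking is unchanged in 198, reversed in none and lost, as too close, in 27; this pair was itself counted for the class.

Looking ahead to the next pair of this class, no correction is applied: the difference in electronic energy is taken over in free energy, and eight times out of ten that misses by 0.9 kcal/mol or less; of the 225 ranked pairs the ranking survives in 198; a difference changes by 0.5 kcal/mol in the median, a reaction energy on its own shifts by 19.5 kcal/mol: at least twice as much; the counts compare one setting with the other and give no verdict on the harmonic treatment.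

For this pair the rule is off by 0.6 kcal/mol, a miss within the 0.9 kcal/mol that covers eight pairs in ten; the ranking is the same both times: the pentafluoroethyl member lies lower in electronic energy and in free energy.

How often such an estimate holds was counted on some computed cases of the class; for further cases it may hold less often.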